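In `COc1cccc([S@@:1](=O)[O:9][CH2:2][C:5]#[C:7]C)c1>>COc1cccc([S:1](=O)([C:7](C)=[C:5]=[CH2:2])=[O:9])c1`, the bonds to be made and broken are these: C7-S1 forms and C2-O9 breaks. S1 carries the benzene ring with its methoxy group, and O9 links S1 to the methylene carbon C2 of the chain. C7 bears the methyl group at the far end of the triple bond. In the drawn product, C7 is bonded to S1 and O9 remains on S1 as a doubly bonded oxygen. C5-C2 rises to a double bond, O9-S1 rises to a double bond, and the triple bond C7-C5 becomes a double bond.

The step drawn here, read from left to right, is a [2,3] rearrangement of a propargyl sulfinate to an allenyl sulfone.

At the transition state, the reacting atoms S1, O9, C2, C5 and C7 form a ring of five atoms. Several questions are open. How high is the barrier to that ring? How does the figure shift with the level of theory and with the surrounding medium? Where does the step end in energy?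

The height comes first. Unless something else is named, an energy here is an electronic energy at ωB97M-V/def2-TZVP on geometries from B3LYP-D3(BJ)/def2-SVP in the gas phase and a barrier is counted from the reactant at its lowest located minimum. The calculation finds a barrier that comes to 28.1 kcal/mol above the reactant at its lowest located minimum, in electronic energy at ωB97M-V/def2-TZVP//B3LYP-D3(BJ)/def2-SVP in the gas phase.

Does that figure stay in place when the same geometries go to other levels? The barrier in electronic energy above the reactant at its lowest located minimum in the gas phase, always with the saddle point and the minima on both sides as optimised at B3LYP-D3(BJ)/def2-SVP, comes to 32.9 kcal/mol at B3LYP-D3(BJ)/def2-SVP, 35.7 kcal/mol at M06-2X/6-311+G(d,p), 34.9 kcal/mol at M06-2X/6-31G(d), 31.2 kcal/mol at M06-2X/def2-TZVP and 28.1 kcal/mol at ωB97M-V/def2-TZVP.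

What does each change of level do, counted from the level that made the geometries? In electronic energy in the gas phase, the change from B3LYP-D3(BJ)/def2-SVP to M06-2X/6-31G(d)//B3LYP-D3(BJ)/def2-SVP raises the barrier, counted from the reactant at its lowest located minimum, by 2.0 kcal/mol. Next in the series, in electronic energy in the gas phase, the change from B3LYP-D3(BJ)/def2-SVP to M06-2X/6-311+G(d,p)//B3LYP-D3(BJ)/def2-SVP raises the barrier, counted from the reactant at its lowest located minimum, by 2.8 kcal/mol. Then, in electronic energy in the gas phase, the change from B3LYP-D3(BJ)/def2-SVP to M06-2X/def2-TZVP//B3LYP-D3(BJ)/def2-SVP lowers the barrier, counted from the reactant at its lowest located minimum, by 1.7 kcal/mol.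

What does a continuum around the molecule do to the barrier? Four treatments are at hand, two for each of two solvents. Going from the gas phase to a conductor-like polarizable continuum model of acetonitrile at B3LYP-D3(BJ)/def2-SVP, in electronic energy, moves the barrier, counted from the reactant at its lowest located minimum, by 0.8 kcal/mol: the two values count as about the same, while going from the gas phase to the SMD (solvation model based on density) continuum model of acetonitrile at B3LYP-D3(BJ)/def2-SVP, in electronic energy, lowers the barrier, counted from the reactant at its lowest located minimum, by 1.2 kcal/mol. The second solvent brings its own pair of treatments. Going from the gas phase to a conductor-like polarizable continuum model of toluene at B3LYP-D3(BJ)/def2-SVP, in electronic energy, moves the barrier, counted from the reactant at its lowest located minimum, by 0.4 kcal/mol: the two values count as about the same, while going from the gas phase to the SMD (solvation model based on density) continuum model of toluene at B3LYP-D3(BJ)/def2-SVP, in electronic energy, moves the barrier, counted from the reactant at its lowest located minimum, by 0.2 kcal/mol: the two values count as about the same.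

Where does the step lead, once the ring has opened to the allenyl sulfone? The step has a -0.9 kcal/mol reaction energy between the minima at the two ends of the path, in electronic energy at B3LYP-D3(BJ)/def2-SVP in the gas phase. The same pair of structures shows a -12.8 kcal/mol reaction energy between the minima at the two ends of the path, in electronic energy at ωB97M-V/def2-TZVP//B3LYP-D3(BJ)/def2-SVP in the gas phase.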